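`CC(=O)/[CH:3]=[N+:1](/C)[O-:9].C/[N:8]=[CH:7]/CC(F)(F)F`

What is the barrier of this step, and how does the quoted number move with the kind of energy, the level of theory and the medium?

The ring in which the bonds change holds five atoms, C3, N1 and O9 of one molecule and C7 and N8 of the other, in the reaction `CC(=O)/[CH:3]=[N+:1](/C)[O-:9].C/[N:8]=[CH:7]/CC(F)(F)F>>CC(=O)[C@H:3]1[N:1](C)[O:9][C@@H:7](CC(F)(F)F)[N:8]1C`. N1 carries the formal positive charge and O9 the formal negative charge, while C3 bears the carbonyl group. C7 bears the methylene group with the trifluoromethyl end, and N8 bears a methyl group. Two bonds form, C3-N8 and O9-C7, so the ring closes. C3-N1 drops to a single bond, and N8-C7 drops to a single bond. The step drawn here, read from left to right, is a 1,3-dipolar cycloaddition of a nitrone to an imine. The saddle point treated here has the endo shape, with the carbonyl group on C3 turned s-cis to the reacting C3-N1 double bond.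

How high does that saddle point stand, and what becomes of its height as each setting is varied? The level is ωB97M-V/def2-TZVP//B3LYP-D3(BJ)/def2-SVP in the gas phase, the energies are given in electronic energy and a barrier is counted from the separated molecules, unless something else is named. For the bare electronic energy, the calculation gives a 14.2 kcal/mol barrier at ωB97M-V/def2-TZVP//B3LYP-D3(BJ)/def2-SVP in the gas phase, in electronic energy, above the separated molecules.

The ladder of energy kinds starts with the vibrational zero point, which leaves the step with a 15.5 kcal/mol barrier at ωB97M-V/def2-TZVP//B3LYP-D3(BJ)/def2-SVP in the gas phase, in electronic energy with zero-point energy, above the separated molecules. Going from electronic energy to electronic energy with zero-point energy at B3LYP-D3(BJ)/def2-SVP in the gas phase raises the barrier, counted from the separated molecules, by 1.3 kcal/mol.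

The enthalpy of activation is the difference in enthalpy between the transition state and the starting molecules. The next rung holds a 14.9 kcal/mol barrier at ωB97M-V/def2-TZVP//B3LYP-D3(BJ)/def2-SVP in the gas phase, in enthalpy, above the separated molecules. Going from electronic energy to enthalpy at B3LYP-D3(BJ)/def2-SVP in the gas phase moves the barrier, counted from the separated molecules, by 0.7 kcal/mol: the two values count as about the same.

The rung after that brings a 29.3 kcal/mol barrier at ωB97M-V/def2-TZVP//B3LYP-D3(BJ)/def2-SVP in the gas phase, in free energy (harmonic, 1 atm), above the separated molecules. Going from electronic energy to free energy (harmonic, 1 atm) at B3LYP-D3(BJ)/def2-SVP in the gas phase raises the barrier, counted from the separated molecules, by 15.1 kcal/mol. The treatment of the low modes is the next choice, and it leads to a 29.9 kcal/mol barrier at ωB97M-V/def2-TZVP//B3LYP-D3(BJ)/def2-SVP in the gas phase, in free energy (low modes after Grimme, 1 atm), above the separated molecules. The standard state is the remaining choice. With the harmonic treatment, the step then has a 27.4 kcal/mol barrier at ωB97M-V/def2-TZVP//B3LYP-D3(BJ)/def2-SVP in the gas phase, in free energy (harmonic, 1 M), above the separated molecules. With the low modes treated as before, it has a 28.0 kcal/mol barrier at ωB97M-V/def2-TZVP//B3LYP-D3(BJ)/def2-SVP in the gas phase, in free energy (low modes after Grimme, 1 M), above the separated molecules.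

What happens when the structures stay fixed and only the level of the energy changes? One set of structures, the saddle point and the minima on both sides as optimised at B3LYP-D3(BJ)/def2-SVP, gives a barrier in electronic energy above the separated molecules in the gas phase of 10.9 kcal/mol at B3LYP-D3(BJ)/def2-SVP, 11.2 kcal/mol at B3LYP-D3(BJ)/6-31G(d), 9.5 kcal/mol at PBE0-D3(BJ)/def2-SVP, 17.7 kcal/mol at ωB97X-D/def2-TZVP and 14.2 kcal/mol at ωB97M-V/def2-TZVP. Each of these can be set against the level at which the geometries were optimised. In electronic energy in the gas phase, the change from B3LYP-D3(BJ)/def2-SVP to B3LYP-D3(BJ)/6-31G(d)//B3LYP-D3(BJ)/def2-SVP moves the barrier, counted from the separated molecules, by 0.3 kcal/mol: the two values count as about the same. In electronic energy in the gas phase, the change from B3LYP-D3(BJ)/def2-SVP to PBE0-D3(BJ)/def2-SVP//B3LYP-D3(BJ)/def2-SVP lowers the barrier, counted from the separated molecules, by 1.4 kcal/mol. In electronic energy in the gas phase, the change from B3LYP-D3(BJ)/def2-SVP to ωB97X-D/def2-TZVP//B3LYP-D3(BJ)/def2-SVP raises the barrier, counted from the separated molecules, by 6.8 kcal/mol.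

The medium is the last setting to vary, with two continuum models for each of two solvents. Going from the gas phase to a conductor-like polarizable continuum model of acetonitrile at B3LYP-D3(BJ)/def2-SVP, in electronic energy, raises the barrier, counted from the separated molecules, by 1.7 kcal/mol, and going from the gas phase to the SMD (solvation model based on density) continuum model of acetonitrile at B3LYP-D3(BJ)/def2-SVP, in electronic energy, raises the barrier, counted from the separated molecules, by 1.6 kcal/mol. Going from the gas phase to a conductor-like polarizable continuum model of toluene at B3LYP-D3(BJ)/def2-SVP, in electronic energy, raises the barrier, counted from the separated molecules, by 1.1 kcal/mol, and going from the gas phase to the SMD (solvation model based on density) continuum model of toluene at B3LYP-D3(BJ)/def2-SVP, in electronic energy, raises the barrier, counted from the separated molecules, by 1.6 kcal/mol.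

Beyond the saddle point lies the ring of the product, `CC(=O)[C@H]1N(C)O[C@@H](CC(F)(F)F)N1C`.

The step has a reaction energy of -10.5 kcal/mol at B3LYP-D3(BJ)/def2-SVP in the gas phase, in electronic energy, between the minima at the two ends of the path.

The path shows a reaction energy of -18.0 kcal/mol at ωB97M-V/def2-TZVP//B3LYP-D3(BJ)/def2-SVP in the gas phase, in electronic energy, between the minima at the two ends of the path.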